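How close can someone get to this transition state from the drawn structures alone?

Let us begin with what the forecaster had. It could see the structures, the bonds that change, the level and the medium, and it could see no number of the calculation. Start with the drawing.

The step as drawn is `C[C:4](C)=[CH2:6].FC(F)(F)[C:1](=[O:2])[O:5][OH:7]>>C[C:4]1(C)[CH2:6][O:7]1.FC(F)(F)[C:1]([OH:2])=[O:5]`. The step drawn here, read from left to right, is an epoxidation of an alkene by a peracid (the Prilezhaev reaction). Partner A is `[CH2:6]=[C:4](C)C`, which bears C4 and C6, and partner B is `[O:2]=[C:1]([O:5][OH:7])C(F)(F)F`, which bears C1, O2, H7, O5 and O7.

In partner A, C4 carries two methyl groups and C6 is a bare methylene end. In partner B, the trifluoromethyl group stands on C1, which also bears O2 and O5, and the chain runs on from O5 to O7 and H7. Read across the arrow: O7 ends up joined to both C4 and C6, H7 ends up on O2, and O7-O5 breaks. In the drawing, C6-C4 drops to a single bond, C1-O2 drops to a single bond, and O5-C1 rises to a double bond.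

Now follow the forecaster. The forecaster reasoned that the two methyl groups would make partner A electron rich. The forecaster argued that the trifluoromethyl group would make O7 more electrophilic and that both effects should lower the barrier. It expected O7 to approach C6 more closely and the bond to C4 to lag. The forecaster reasoned that C4 would stabilise a developing positive charge better. It expected H7 to stay largely bound to O7 at the transition state. The forecaster reasoned that the proton should have moved only partway toward O2. The forecaster concluded that the transition state would be early because the forming carbon-oxygen bonds should still be long and O7-O5 should be only moderately stretched.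

Now to the calculation. The level is ωB97M-V/def2-TZVP//B3LYP-D3(BJ)/def2-SVP in the gas phase and the energies are given in electronic energy, unless something else is named; a barrier is counted from the complex of the two partners.

How high is the step? The calculation gives a 20.4 kcal/mol barrier in electronic energy above the complex of the two partners at ωB97M-V/def2-TZVP//B3LYP-D3(BJ)/def2-SVP in the gas phase. The blind forecast of 12.0 kcal/mol for the barrier in electronic energy above the complex of the two partners at ωB97M-V/def2-TZVP//B3LYP-D3(BJ)/def2-SVP in the gas phase was 8.4 kcal/mol too low.

Over the whole path there is a reaction energy in electronic energy between the minima at the two ends of the path at ωB97M-V/def2-TZVP//B3LYP-D3(BJ)/def2-SVP in the gas phase that comes to -60.9 kcal/mol.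

Next, split the saddle point into its two partners. The electronic distortion energy of partner A at B3LYP-D3(BJ)/def2-SVP in the gas phase, 0.9 kcal/mol, is smaller than that of partner B, 21.5 kcal/mol. Between them stands an electronic interaction energy of -17.8 kcal/mol between the two distorted partners at the transition state at B3LYP-D3(BJ)/def2-SVP in the gas phase.

The frontier orbitals come next. Among them, the gap from the HOMO of partner A to the LUMO of partner B at B3LYP-D3(BJ)/def2-SVP, 5.1 eV, is smaller than the gap from the HOMO of partner B to the LUMO of partner A at B3LYP-D3(BJ)/def2-SVP, 9.2 eV.

Then comes the flow of charge. By bond order is meant the Wiberg bond order in the IAO basis, by charge the IAO charge, at B3LYP-D3(BJ)/def2-SVP. Partner A has given up 0.33 e of charge at the transition state, and partner B has taken up 0.33 e of charge at the transition state. On the oxygen that O7 is leaving, the charge runs from -0.13 e on O5 at the reactant end of the path to -0.30 e on O5 at the transition state.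

Turn now to the shape of the saddle point, which has a single imaginary frequency of 374i cm-1. The optimised structure places O7 at a C6-O7 distance of 2.12 Å at the transition state and a C4-O7 distance of 2.22 Å. The forecast of 2.20 Å for C4-O7 was 0.02 Å too short, which counts as a hit.

The hydrogen is the next question. Its bond to O7 runs from an O7-H7 distance of 0.99 Å at the reactant end of the path to an O7-H7 distance of 1.00 Å at the transition state. Across the gap to the carbonyl oxygen stands an H7-O2 distance of 1.75 Å. The forecast of 1.50 Å for H7-O2 was 0.25 Å too short.

The O7-O5 stretch starts at an O7-O5 distance of 1.43 Å at the reactant end of the path and arrives at an O7-O5 distance of 1.78 Å at the transition state.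

How far has each bond come? C6-O7 stands at 30% of its change in bond order, and C4-O7 stands at 22% of its change in bond order. O7-O5 stands at 42% of its change in bond order. H7-O2 stands at 10% of its change in bond order, and O7-H7 stands at 4% of its change in bond order. On average the several forming and breaking bonds stand at 22% of their change in bond order. The blind forecast that the transition state would be early holds: the transition state is early.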